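Start with the drawing: `C[N-:7][N+:8]#[C:6]C(F)(F)F.C/[CH:5]=[CH:4]\CC#N>>C[N:7]1[N:8]=[C:6](C(F)(F)F)[C@@H:4](CC#N)[C@H:5]1C`. The left-hand partner, `C[N-:7][N+:8]#[C:6]C(F)(F)F`, has a methyl group on N7 and a trifluoromethyl group on C6. The alkene `C/[CH:5]=[CH:4]\CC#N` has a methyl group on C5 and a cyanomethyl arm on C4. C6-C4 and N7-C5 are the two new bonds, C4-C5 drops to a single bond, and C6-N8 drops from a triple to a double bond. The product `C[C@@H]1[C@H](CC#N)C(C(F)(F)F)=NN1C` has a ring of five atoms.

The second reaction changes one thing: the group on C4 is a formyl group, as in `C/[CH:5]=[CH:4]\C=O`. The change sits directly on an atom that takes on one of the new bonds, and C5 is its neighbour.

One would expect a cyano group behind a saturated carbon to pull on the alkene only through the sigma bonds. That would leave the cyanomethyl alkene acting much like a plain alkene with two alkyl-type groups. The forecaster reasoned that the formyl carbonyl would conjugate with the double bond and lower its empty orbital. The forecaster concluded that this conjugation should outweigh a remote inductive pull. The forecaster expected the formyl member to have the lower barrier and guessed a size for the gap.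

The setting, unless another is named: electronic energy, ωB97M-V/def2-TZVP//B3LYP-D3(BJ)/def2-SVP, the gas phase, with a barrier measured from the separated molecules. The blind forecast that the formyl member would have the lower barrier holds: the barrier in electronic energy above the separated molecules at ωB97M-V/def2-TZVP//B3LYP-D3(BJ)/def2-SVP in the gas phase for the formyl member, 5.0 kcal/mol, is lower than that for the cyanomethyl member, 6.7 kcal/mol. On the size of the gap, the blind forecast of 5.0 kcal/mol for the gap by which the formyl member would lie below the other, both barriers taken in electronic energy above the separated molecules at ωB97M-V/def2-TZVP//B3LYP-D3(BJ)/def2-SVP in the gas phase, came out 3.3 kcal/mol too large. From one member to the other, the calculation has it this way: the barrier in electronic energy above the separated molecules at ωB97M-V/def2-TZVP//B3LYP-D3(BJ)/def2-SVP in the gas phase of the cyanomethyl member lies 1.7 kcal/mol above that of the formyl member.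

Now the transition states. In both members the reacting atoms form a ring of five atoms, and in the formyl member the carbonyl group is s-cis to the double bond C4-C5, with the oxygen and that double bond on the same side of the bond from the carbonyl carbon to C4. By bond order is meant the Wiberg bond order in the IAO basis, at B3LYP-D3(BJ)/def2-SVP.

The changed group stands on C4. The bond to look at now is C6-C4. In the optimised structures, C6-C4 at the transition state of the formyl member, 2.43 Å, is longer than that bond at the transition state of the cyanomethyl member, 2.37 Å. As for how far that bond has come, the share of its change in bond order that C6-C4 has made at the transition state of the formyl member, 21%, and that at the transition state of the cyanomethyl member, 23%, are about the same.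

The other new bond starts at C5, one atom away from the change. Here the computed structures give this contrast: N7-C5 at the transition state of the cyanomethyl member, 2.44 Å, is longer than that bond at the transition state of the formyl member, 2.29 Å. On its progress, N7-C5 stands at 25% of its change in bond order at the transition state of the formyl member, and N7-C5 stands at 20% of its change in bond order at the transition state of the cyanomethyl member. Within the formyl member, at the transition state of the formyl member, N7-C5 and C6-C4 are about equally far along. Along the whole path, the transition state is early in both members.

At the end of the step, the reaction energy in electronic energy between the separate, relaxed molecules of the two sides at ωB97M-V/def2-TZVP//B3LYP-D3(BJ)/def2-SVP in the gas phase for the cyanomethyl member, -75.5 kcal/mol, is lower than that for the formyl member, -72.1 kcal/mol. The two barriers can also be read at a second setting: the barrier in electronic energy above the separated molecules at B3LYP-D3(BJ)/def2-SVP in the gas phase for the formyl member, 0.5 kcal/mol, and that for the cyanomethyl member, 0.9 kcal/mol, are about the same.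

Does the barrier go along with the C6-C4 distance at the transition state in this pair?

In this pair the lower barrier in electronic energy above the separated molecules at ωB97M-V/def2-TZVP//B3LYP-D3(BJ)/def2-SVP in the gas phase goes with the longer C6-C4 distance at the transition state.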